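`C[CH:1](ON)[C-:4]=[NH2+:6]`

The bonds of this step change within a ring of three atoms at the saddle point: C1, C4 and the migrating hydrogen H1. In the reactant `C[CH:1](ON)[C-:4]=[NH2+:6]`, H1 sits on C1, the carbon that also carries a methyl group and the aminooxy group. Its neighbour C4 is drawn with a negative formal charge and a double bond to N6, which is drawn with a positive formal charge. In the product `C/[C:1](ON)=[CH:4]\[NH2:6]` the formal charges are gone. Reading one structure against the other gives the changes directly. C1-H1 breaks. C4-H1 forms. C1-C4 rises to a double bond. N6-C4 drops to a single bond, and N6 ends as a plain amino group on the new alkene. The whole event is thus the shift of one hydrogen between two adjacent carbons.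

The saddle point and the minima on both sides of it were each optimised once, and the other levels are single points on those structures. As for conventions, the level is B3LYP-D3(BJ)/def2-SVP in the gas phase and the energies are given in electronic energy, unless something else is named; a barrier is counted from the minimum at the reactant end of the path.

Two questions are open for this case. How does the barrier respond when the dispersion term is removed? What does the change to the other level do to it?

The shifts come before the absolute values. For the dispersion term, the calculation gives a direct answer: at B3LYP-D3(BJ)/def2-SVP, in electronic energy, the D3(BJ) dispersion term moves the barrier, counted from the minimum at the reactant end of the path, by 0.5 kcal/mol, which counts as about the same. For the second question the calculation says that in electronic energy in the gas phase, the change from B3LYP-D3(BJ)/def2-SVP to ωB97M-V/def2-TZVP//B3LYP-D3(BJ)/def2-SVP raises the barrier, counted from the minimum at the reactant end of the path, by 1.2 kcal/mol.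

How high, then, is the barrier to moving H1 from C1 to C4 at each of the three levels? According to the calculation, with the saddle point and the minima on both sides kept as optimised at B3LYP-D3(BJ)/def2-SVP, the barrier in electronic energy above the minimum at the reactant end of the path in the gas phase comes to 27.3 kcal/mol at B3LYP-D3(BJ)/def2-SVP, 26.8 kcal/mol at B3LYP/def2-SVP and 28.5 kcal/mol at ωB97M-V/def2-TZVP.

The remaining question concerns the energy of the product minimum against that of the reactant minimum. At the level of the geometries the calculation gives a -34.3 kcal/mol reaction energy in electronic energy between the minima at the two ends of the path at B3LYP-D3(BJ)/def2-SVP in the gas phase. With the dispersion term left out it gives a -34.6 kcal/mol reaction energy in electronic energy between the minima at the two ends of the path at B3LYP/def2-SVP//B3LYP-D3(BJ)/def2-SVP in the gas phase. The third level yields a -30.9 kcal/mol reaction energy in electronic energy between the minima at the two ends of the path at ωB97M-V/def2-TZVP//B3LYP-D3(BJ)/def2-SVP in the gas phase.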